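What could anyone know before the calculation? The forecaster had the drawing, the level, the medium and the list of bonds that change. Energies, lengths and charges lay beyond its view. The drawing comes first: `[BH3-:7][NH3+:3].COc1ccccc1[N:6]=[CH2:1]>>[BH2:7][NH2:3].COc1ccccc1[NH:6][CH3:1]`. The step drawn here, read from left to right, is a transfer of two hydrogens from an amine borane to an imine. Partner A is `[BH3-:7][NH3+:3]`, which bears N3, H3, B7 and H7, and partner B is `[CH2:1]=[N:6]c1ccccc1OC`, which bears C1 and N6.

What can be read off these structures? In partner A, N3 and B7 are bonded to each other, H3 is bonded to N3 and H7 is bonded to B7. Partner B has a double bond between C1 and N6, and N6 carries a benzene ring with a methoxy group on the neighbouring ring carbon. The drawing demands this much: H3-N3 and B7-H7 break, H3-N6 and H7-C1 form, and C1-N6 drops to a single bond. Both hydrogens start on partner A and end on partner B.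

From these structures the forecaster reasoned that H7 would travel to C1 as a hydride and H3 would travel to N6 as a proton. The forecaster argued that the two hydrogens were of opposite polarity and that the imine was polarized to match. The forecaster thought that the aryl ring should lower the barrier somewhat and that the methoxy group should counteract this slightly. The forecaster reasoned that the freedom lost in bringing two molecules together should be charged to the free energy. On that reasoning a figure for the barrier was guessed. B7-H7 was expected to be stretched beyond its normal length and to remain unbroken. H7-C1 was expected to be somewhat longer than a finished bond. The forecaster pictured H7 in mid-passage between B7 and C1. The forecaster concluded that the transition state would sit centrally between reactant and product.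

Now the questions go to the calculation. How high is the climb, and what exactly does its number mean? The terms must be fixed before any value can be trusted. Unless something else is named, an energy here is a free energy (low modes after Grimme, 1 atm) at ωB97M-V/def2-TZVP on geometries from B3LYP-D3(BJ)/def2-SVP in the gas phase, and a barrier is counted from the separated molecules. Is there an intermediate on the way, or a single passage? The path runs in one stage, and the transition state has a single imaginary frequency of 900i cm-1. The passage costs a barrier in free energy (low modes after Grimme, 1 atm) above the separated molecules at ωB97M-V/def2-TZVP//B3LYP-D3(BJ)/def2-SVP in the gas phase that comes to 18.6 kcal/mol. The blind forecast of 25.0 kcal/mol for the barrier in free energy (low modes after Grimme, 1 atm) above the separated molecules at ωB97M-V/def2-TZVP//B3LYP-D3(BJ)/def2-SVP in the gas phase was 6.4 kcal/mol too high. And what lies beyond the transition state? The step closes with a -36.5 kcal/mol reaction energy in free energy (low modes after Grimme, 1 atm) between the separate, relaxed molecules of the two sides at ωB97M-V/def2-TZVP//B3LYP-D3(BJ)/def2-SVP in the gas phase.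

What goes into the barrier? Bending each molecule into its transition-state shape has a price, and the two prices need not be alike. The electronic distortion energy of partner A at B3LYP-D3(BJ)/def2-SVP in the gas phase, 21.7 kcal/mol, is larger than that of partner B, 9.5 kcal/mol. Set against these stands an electronic interaction energy of -32.4 kcal/mol between the two distorted partners at the transition state at B3LYP-D3(BJ)/def2-SVP in the gas phase. Which pairing of frontier orbitals lies closer? The gap from the HOMO of partner A to the LUMO of partner B at B3LYP-D3(BJ)/def2-SVP, 6.3 eV, is larger than the gap from the HOMO of partner B to the LUMO of partner A at B3LYP-D3(BJ)/def2-SVP, 6.0 eV.

Shape is the next matter. What do the bonds around H7 measure? On the boron side the calculation has B7-H7 at 1.23 Å at the reactant end of the path and B7-H7 at 1.37 Å at the transition state. The forecast of 1.38 Å for B7-H7 was 0.01 Å too long, which counts as a hit. The carbon side of the same transfer shows H7-C1 at 1.44 Å and H7-C1 at 1.11 Å at the product end of the path. The blind forecast of 1.48 Å for H7-C1 at the transition state was 0.04 Å too long, which counts as a hit. The other hydrogen, H3, shows H3-N3 at 1.04 Å at the reactant end of the path and H3-N3 at 1.17 Å at the transition state. Its new partner N6 comes with H3-N6 at 1.45 Å and H3-N6 at 1.01 Å at the product end of the path.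

Before the four bonds can be set side by side, their scale has to be defined. The charges are IAO charges and the bond orders are of Wiberg's kind, in the IAO basis, at B3LYP-D3(BJ)/def2-SVP. How much charge has moved between the molecules? Partner A has given up 0.20 e of charge at the transition state, and partner B has taken up 0.20 e of charge at the transition state. What do the bonds to the two hydrogens show, pair by pair? The bond order of H3-N3 at the transition state, 0.58, and that of B7-H7, 0.54, are about the same. The bond order of H7-C1 at the transition state, 0.40, is larger than that of H3-N6, 0.31. Between the heavy atoms one finds C1-N6 with a bond order of 1.41 at the transition state and B7-N3 with a bond order of 0.92.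

How far has each bond come on its own scale? B7-H7 has made 45% of its change in bond order, and H7-C1 has made 42% of its change in bond order. H3-N3 has made 28% of its change in bond order, and H3-N6 has made 27% of its change in bond order. On average the four forming and breaking bonds stand at 36% of their change in bond order, with a synchronicity of 0.85 at the transition state. Only the look of the transition state remains. The blind forecast that the transition state would be central does not hold: this is an early transition state.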